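Which bonds change in `c1ccc(O[C:4]2=[CH:3][CH2:5]O[CH2:9]2)cc1>>c1ccc(O[c:4]2[cH:3][cH:5]o[cH:9]2)cc1.[H][H]`, and how high is the barrier of this step?

Begin with the reactant, `[CH:3]1=[C:4](Oc2ccccc2)[CH2:9]O[CH2:5]1`, and read round its ring of five atoms. C4 carries the phenoxy group through an oxygen atom, and it is joined by a double bond to C3, which carries one hydrogen. C3 is bonded on its other side to C5, C5 is bonded to the ring oxygen, the ring oxygen is bonded to C9, and C9 closes the ring back onto C4. C5 and C9 are the two methylene carbons: each is bonded to the ring oxygen and carries two hydrogens. H5 is one of the two on C5, and H9 is one of the two on C9.

Now look at the other side of the arrow. The products are `c1ccc(O[c:4]2[cH:3][cH:5]o[cH:9]2)cc1` and `[H][H]`: the same ring with the same phenoxy group on C4, and a molecule of dihydrogen. Count the hydrogens on the product ring: C5 and C9 keep one each, and C3 keeps its own. So H5 and H9 are the two that leave, and they leave joined to each other. C5-H5 breaks, H9-C9 breaks and H9-H5 forms.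

The double bonds of the ring change places as well. C9-C4 rises to a double bond, C3-C5 rises to a double bond and C4-C3 drops to a single bond. The ring that had one double bond now has two, and it is a furan. The phenyl ring stays as drawn on both sides of the arrow. The drawing gives the bonds; the height of the barrier belongs to the calculation.

Each number in a solvent rests on single points at the gas-phase geometries, in electronic energy at B3LYP-D3(BJ)/def2-SVP, and is set against the gas phase; the barrier is counted from the minimum at the reactant end of the path; up to 0.5 kcal/mol counts as about the same. The calculation finds a barrier of 52.5 kcal/mol in the gas phase. In acetonitrile the conductor-like model raises the barrier by 0.1 kcal/mol and SMD raises it by 0.2 kcal/mol: both count as about the same as in the gas phase. In toluene the conductor-like model leaves the barrier unchanged to the tenth of a kcal/mol and SMD raises it by 0.3 kcal/mol: both count as about the same as in the gas phase. Between the two solvents in the conductor-like model the barrier differs by 0.1 kcal/mol, which counts as about the same. By charge is meant the IAO charge. The named atoms are the ring carbons C3, C4, C5 and C9 and the hydrogens H9 and H5, and at them C5-H5 and H9-C9 break, H9-H5 forms, C9-C4 and C3-C5 rise to double bonds and C4-C3 drops to a single bond. Signs aside, the named atoms bear 0.30 e less charge at the transition state than at the reactant end of the path. Of every 100 steps computed alike whose named atoms bear over 0.10 e less charge, signs aside, at the transition state, acetonitrile in the conductor-like model lowers the barrier in 31, leaves it about the same in 36 and raises it in 33: this step is one of the 36 with about the same barrier; in SMD acetonitrile leaves this step's barrier about the same.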